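On the drawing `[CH2:9]=[NH+:7][CH2-:5].c1cncc([C:3]#[CH:1])c1>>c1cncc([C:3]2=[CH:1][CH2:9][NH:7][CH2:5]2)c1`, the bonds to make are C9-C1 and C5-C3, while C9-N7 drops to a single bond and the triple bond C1-C3 becomes a double bond. As drawn, from left to right, this step is a 1,3-dipolar cycloaddition of an azomethine ylide to an alkyne.

The left-hand reactant is a short open chain of three heavy atoms. C9 is a methylene end, double-bonded to N7. N7 bears one hydrogen and the formal positive charge, and a single bond joins it to C5, a methylene end with the formal negative charge. The other reactant is a pyridine ring with an ethynyl group on it. C3 is the alkyne carbon attached to that ring, and C1 is the terminal alkyne carbon, with one hydrogen. The product is a neutral molecule with a five-membered ring that contains one nitrogen and has a pyridine ring as its substituent. In that product, N7 is an uncharged ring nitrogen with its hydrogen, lying between the methylene carbons C9 and C5. C3 is the ring carbon that bears the pyridine ring.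

Electronic energies in the gas phase are used throughout; the geometries come from B3LYP-D3(BJ)/def2-SVP and stay the same at both levels; a reaction energy is the difference between the separate, relaxed molecules of the two sides. The reaction energy of this step is -83.4 kcal/mol at B3LYP-D3(BJ)/def2-SVP, -77.9 kcal/mol at B3LYP-D3(BJ)/def2-TZVP; that is a shift of +5.5 kcal/mol. Within the class, over 482 counted steps, the shift has its median at +7.2 kcal/mol; +5.8 kcal/mol to +8.2 kcal/mol holds eight of ten; this step, one of those counted, lies under that span. With a further step of this class in hand, the estimate of the reaction energy at B3LYP-D3(BJ)/def2-TZVP is the value at B3LYP-D3(BJ)/def2-SVP plus 7.2 kcal/mol, with a margin of 1.4 kcal/mol, that span's farthest reach from its median; the margin is on the shift between the two levels alone, not on how accurate either level is. Worked on this step, -83.4 kcal/mol plus 7.2 kcal/mol makes -76.2 kcal/mol; at B3LYP-D3(BJ)/def2-TZVP the calculation gives -77.9 kcal/mol, 1.7 kcal/mol away, outside the margin.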